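Which groups sit at the reacting atoms of the step `C[C:9]1=[CH:8][C@H:11]2[C:7](=O)[O:5][C@@H:10]1[C:3](c1ccco1)=[CH:4]2>>C[c:9]1[cH:8][cH:11][cH:4][c:3](-c2ccco2)[cH:10]1.O=[C:7]=[O:5]`? C10 and C11 are the two bridgeheads of the reactant, and each bears one hydrogen. C10 carries the ring oxygen O5 and has C3 and C9 as neighbours: C3 bears a furan ring, bonded through the carbon next to its oxygen, and C9 bears a methyl group. C11 carries C7, the carbonyl carbon of the lactone, and has C4 and C8 as neighbours, each with one hydrogen.

The step drawn here, read from left to right, is a retro-Diels-Alder loss of carbon dioxide from the bicyclic adduct of a 2-pyrone and an alkyne.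

What joins the two bridgeheads? Three bridges of two atoms each do: the double bond C8-C9, the double bond C3-C4 and the lactone link O5-C7. Any two of these bridges make a six-membered ring with the bridgeheads.

Which bonds are cut? C10-O5 breaks and C11-C7 breaks, and these are the two links that tie the lactone bridge to the bridgeheads. No atom gains a new neighbour. C7 departs with both its oxygens as carbon dioxide, `O=[C:7]=[O:5]`, in which O5-C7 rises to a double bond.

What is new in the other product? The six carbons C3, C4, C8, C9, C10 and C11 now form a benzene ring, `C[c:9]1[cH:8][cH:11][cH:4][c:3](-c2ccco2)[cH:10]1`. In this ring, C11-C8, C11-C4, C9-C10 and C10-C3 gain double-bond character, and C10 and C11 each bear a hydrogen and nothing else beyond their ring neighbours.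

Electronic energies in the gas phase, barriers from the reactant at its lowest located minimum; both levels on geometries from B3LYP-D3(BJ)/def2-SVP. From B3LYP-D3(BJ)/def2-SVP to ωB97M-V/def2-TZVP this step's barrier goes from 16.9 kcal/mol to 21.7 kcal/mol: by +4.8 kcal/mol. Eight of ten of the 357 steps of its class computed alike show a move between +4.3 kcal/mol and +5.3 kcal/mol, with a median of +4.8 kcal/mol: this step lies inside that span. To estimate the barrier at ωB97M-V/def2-TZVP of a next step computed alike, take its barrier at B3LYP-D3(BJ)/def2-SVP, add the median of the class and keep 0.5 kcal/mol as allowance; eight of ten or more of the counted steps lay inside. Left as it stands, this step's 16.9 kcal/mol at B3LYP-D3(BJ)/def2-SVP lies 4.8 kcal/mol from its barrier at ωB97M-V/def2-TZVP; adding the median gives 21.7 kcal/mol and leaves 0.0 kcal/mol: within the allowance. This step belongs to the 357 steps counted.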